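Notes for later, starting from the drawing: `[CH2:8]=[CH:7][CH:4]=[O:6].Clc1ccc([CH:3]=[CH2:1])cc1>>Clc1ccc([C@@H:3]2[CH2:8][CH:7]=[CH:4][O:6][CH2:1]2)cc1`. In `[CH2:8]=[CH:7][CH:4]=[O:6]` the oxygen O6 sits on C4, and C4 carries the vinyl unit C7 and C8, with C8 as the methylene end. In `[CH2:1]=[CH:3]c1ccc(Cl)cc1` the chloroaryl ring sits on C3, and its neighbour C1 is a bare methylene end.

As drawn, from left to right, this step is a hetero-Diels-Alder reaction of a heterodiene with an alkene.

C8-C3 and O6-C1 are the two new bonds. C7-C4 rises to a double bond. C8-C7, C4-O6 and C3-C1 each drop to a single bond. The ring of `Clc1ccc([C@@H:3]2[CH2:8][CH:7]=[CH:4][O:6][CH2:1]2)cc1` has six members, with O6 between C4 and C1.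

The forecaster reasoned that C3 would best stabilise positive charge. It reasoned that joining C3 to C8 and O6 to C1 would forfeit that stabilisation. The forecaster expected this pairing to raise the barrier. For the overall energy, the forecaster reasoned that two new sigma bonds in place of two pi bonds would be strongly downhill. It expected the product to lose the conjugation of both partners and to gain only a less stabilised enol ether. The forecaster concluded that this loss would offset part of the gain.

Now the barrier, and what that word means here. The setting, unless another is named: electronic energy, ωB97M-V/def2-TZVP//B3LYP-D3(BJ)/def2-SVP, the gas phase, with a barrier measured from the separated molecules.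

This endo saddle point, a ring of six reacting atoms, comes with a 24.4 kcal/mol barrier in electronic energy above the separated molecules at ωB97M-V/def2-TZVP//B3LYP-D3(BJ)/def2-SVP in the gas phase. On the climb itself, the blind forecast of 28.0 kcal/mol for the barrier in electronic energy above the separated molecules at ωB97M-V/def2-TZVP//B3LYP-D3(BJ)/def2-SVP in the gas phase proved 3.6 kcal/mol too high.

Moving the zero gives another number for the same saddle point, namely a 27.9 kcal/mol barrier in electronic energy above the complex of the two partners at ωB97M-V/def2-TZVP//B3LYP-D3(BJ)/def2-SVP in the gas phase. Same two zeros at the geometry's own level: counted from the complex of the two partners the barrier in electronic energy at B3LYP-D3(BJ)/def2-SVP in the gas phase is 5.3 kcal/mol higher than counted from the separated molecules. One caution: in a basis of this size each partner borrows the other's basis functions once the two are close, which lowers the complex and the transition state by a few kcal/mol against the separated molecules (basis-set superposition).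

Next variable: the method, with the geometries kept. Level after level on the same structures (the saddle point and the minima on both sides, from B3LYP-D3(BJ)/def2-SVP), the barrier in electronic energy above the separated molecules in the gas phase reads 18.1 kcal/mol at B3LYP-D3(BJ)/def2-SVP, 20.5 kcal/mol at M06-2X/6-31G(d), 24.4 kcal/mol at ωB97X-D/6-311+G(d,p) and 24.4 kcal/mol at ωB97M-V/def2-TZVP. Written as a shift, with B3LYP-D3(BJ)/def2-SVP as the reference, M06-2X/6-31G(d)//B3LYP-D3(BJ)/def2-SVP gives a barrier, counted from the separated molecules, that is 2.4 kcal/mol higher, in electronic energy in the gas phase. Likewise, with B3LYP-D3(BJ)/def2-SVP as the reference, ωB97X-D/6-311+G(d,p)//B3LYP-D3(BJ)/def2-SVP gives a barrier, counted from the separated molecules, that is 6.3 kcal/mol higher, in electronic energy in the gas phase.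

Solvent comes last. At B3LYP-D3(BJ)/def2-SVP, in electronic energy, a conductor-like polarizable continuum model of acetonitrile in place of the gas phase raises the barrier, counted from the separated molecules, by 1.8 kcal/mol. Next, at B3LYP-D3(BJ)/def2-SVP, in electronic energy, the SMD (solvation model based on density) continuum model of acetonitrile in place of the gas phase raises the barrier, counted from the separated molecules, by 1.2 kcal/mol. Then the other medium: at B3LYP-D3(BJ)/def2-SVP, in electronic energy, a conductor-like polarizable continuum model of toluene in place of the gas phase moves the barrier, counted from the separated molecules, by 1.0 kcal/mol: the two values count as about the same.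

Where the step leads. The path ends with a reaction energy of -24.6 kcal/mol in electronic energy between the minima at the two ends of the path at ωB97M-V/def2-TZVP//B3LYP-D3(BJ)/def2-SVP in the gas phase. The step also has a reaction energy of -22.9 kcal/mol in electronic energy between the minima at the two ends of the path at B3LYP-D3(BJ)/def2-SVP in the gas phase. The separate molecules give a reaction energy of -29.4 kcal/mol in electronic energy between the separate, relaxed molecules of the two sides at ωB97M-V/def2-TZVP//B3LYP-D3(BJ)/def2-SVP in the gas phase. The blind forecast of -21.0 kcal/mol for the reaction energy in electronic energy between the separate, relaxed molecules of the two sides at ωB97M-V/def2-TZVP//B3LYP-D3(BJ)/def2-SVP in the gas phase proved 8.4 kcal/mol too high.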